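Notes on this step, as drawn: `C[Si](C)(C)O[C:3]1=[CH:2][C@H:1](C)[O:6]1>>C[Si](C)(C)O[C:3](/[CH:2]=[CH:1]/C)=[O:6]`.

The ring has four atoms: C1, C2, C3 and O6. C3 carries the trimethylsilyloxy group, which gives it two oxygens, the ring oxygen O6 and the oxygen of that group. C1 carries a methyl group and a hydrogen and is a stereocentre in the reactant. C2 carries a hydrogen. O6 links C1 and C3.

As drawn, from left to right, this step is a four-electron ring opening of a 2H-oxete.

Bookkeeping from the two drawings. O6-C1 breaks. C3-C2 drops to a single bond. C2-C1 rises to a double bond. O6-C3 rises to a double bond. The trimethylsilyloxy group stays on C3, and the product is drawn with C3 and the methyl group trans across C2-C1.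

Questions for the saddle point. How stretched is the breaking bond there? How far have the other three bonds moved by then? Where does the transition state lie between reactant and product? Does O6 take up charge as its bond to C1 stretches, and what happens at C1? After that: how high is the barrier, what does a continuum medium do to it, and where does the step end?

For what comes next, charges are IAO charges and bond orders are Wiberg bond orders in the IAO basis, at B3LYP-D3(BJ)/def2-SVP.

Start with the breaking bond. The reactant has O6-C1 measuring 1.49 Å at the reactant end of the path, and the optimised saddle point has O6-C1 measuring 1.96 Å at the transition state, along with O6-C1 with a bond order of 0.49. In terms of progress, O6-C1 has covered 46% of the way to its product bond order. The same structure carries O6-C3 with a bond order of 1.27, C2-C1 with a bond order of 1.23 and C3-C2 with a bond order of 1.41.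

This is a central transition state. Along the way, the path has a single stage.

Now the charges. The ring oxygen carries -0.42 e on O6 at the reactant end of the path and -0.50 e on O6 at the transition state. Its partner in the breaking bond carries 0.13 e on C1 at the reactant end of the path and 0.13 e on C1 at the transition state.

Now the height, with the convention first: barriers are counted from the reactant at its lowest located minimum; unless something else is named they are given in electronic energy, in the gas phase, at ωB97M-V/def2-TZVP//B3LYP-D3(BJ)/def2-SVP. The calculation comes to a barrier in electronic energy above the reactant at its lowest located minimum at ωB97M-V/def2-TZVP//B3LYP-D3(BJ)/def2-SVP in the gas phase that comes to 20.7 kcal/mol.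

Next, the polar medium. Going from the gas phase to a conductor-like polarizable continuum model of acetonitrile at B3LYP-D3(BJ)/def2-SVP, in electronic energy, lowers the barrier, counted from the reactant at its lowest located minimum, by 1.7 kcal/mol. Then the nonpolar one. Going from the gas phase to a conductor-like polarizable continuum model of toluene at B3LYP-D3(BJ)/def2-SVP, in electronic energy, moves the barrier, counted from the reactant at its lowest located minimum, by 0.9 kcal/mol, which counts as about the same.

Last question, the end of the step: the two sides are separated by a reaction energy of -37.1 kcal/mol in electronic energy between the separate, relaxed molecules of the two sides at ωB97M-V/def2-TZVP//B3LYP-D3(BJ)/def2-SVP in the gas phase.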